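`C[C:5]1=[CH:4][C:2](=O)[C@:3]1(C)Cc1ccccc1`

C2 carries the carbonyl oxygen, C3 carries a methyl group and a benzyl group, C5 carries a methyl group, and C4 carries one hydrogen. The ring of the reactant is four-membered. C4 and C5 share the ring double bond. The step as drawn is `C[C:5]1=[CH:4][C:2](=O)[C@:3]1(C)Cc1ccccc1>>C/[C:5]([CH:4]=[C:2]=O)=[C:3](/C)Cc1ccccc1`. As drawn, from left to right, this step is an electrocyclic ring opening of a cyclobutenone to a vinylketene. The drawing has one bond break, C2-C3. C2-C4 rises to a double bond, C5-C3 rises to a double bond, and C4-C5 drops to a single bond. In the open chain, C2 stands between C4 and the oxygen as the ketene carbon, and C3 and C5 are joined as an alkene that keeps the methyl and benzyl groups.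

From the structures one would expect the barrier to be set by the cost of stretching this single bond before the new conjugation could pay back. The forecaster reasoned that the fully substituted C3 would lower the cost of partial radical or polar character during the stretch. The forecaster expected a barrier somewhat below that of an unsubstituted ring of this kind. The forecaster reasoned that bond breaking and the rotation of the groups on C3 would occur together, and it expected the electronic reorganization to complete only as the ring opened fully. A central transition state should result from this. The forecaster judged that no hidden intermediate and no second event would appear behind the saddle, and it concluded that the path would run in one stage.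

Now the calculation. What follows is electronic energy at B3LYP-D3(BJ)/def2-SVP in the gas phase wherever nothing else is named, with each barrier counted from the minimum at the reactant end of the path. Bond orders are Wiberg bond orders in the IAO basis and charges are IAO charges.

The bond to look at is C2-C3, which joins the carbonyl carbon to the carbon bearing the benzyl group: at 4% of the stretch of the path in which the bonds change the electronic energy at B3LYP-D3(BJ)/def2-SVP in the gas phase is 14.1 kcal/mol above the minimum at the reactant end of the path, with C2-C3 at 1.66 Å (bond order 0.84). At what point of the stretch does the change in C2-C3 reach its midpoint? C2-C3 is half changed at 47% of the stretch of the path in which the bonds change. Where does the transition state lie? The transition state comes at 54% of that stretch. How high does that saddle point stand? The calculation gives a barrier of 29.0 kcal/mol in electronic energy above the minimum at the reactant end of the path at B3LYP-D3(BJ)/def2-SVP in the gas phase, beside a barrier of 32.3 kcal/mol in electronic energy above the minimum at the reactant end of the path at ωB97M-V/def2-TZVP//B3LYP-D3(BJ)/def2-SVP in the gas phase. As for that height, the blind forecast of 26.0 kcal/mol for the barrier in electronic energy above the minimum at the reactant end of the path at B3LYP-D3(BJ)/def2-SVP in the gas phase lies 3.0 kcal/mol under the calculated value. The blind forecast that the transition state would be central holds: judged by how far the bond changes have come, the transition state is central.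

And C2-C3 beyond the saddle point? At 76% of the stretch of the path in which the bonds change the electronic energy at B3LYP-D3(BJ)/def2-SVP in the gas phase is 25.1 kcal/mol above the minimum at the reactant end of the path, with C2-C3 at 2.36 Å (bond order 0.18). The point at 76% of that stretch is not the path's end: its energy stands 20.9 kcal/mol above the minimum at the product end of the path. The step has a reaction energy in electronic energy between the minima at the two ends of the path at B3LYP-D3(BJ)/def2-SVP in the gas phase that comes to 4.2 kcal/mol. The blind forecast that the path would run in one stage holds: the path has a single stage.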